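`Cl[C:7]1=[CH:9]C[CH:6]=[CH:3]1.C[CH:4]=[O:1]`

Bonds to make: C9-C4 forms and C6-O1 forms. Nothing breaks outright. I commit to that and go on to the rest of the bookkeeping.

The two starting molecules are `Cl[C:7]1=[CH:9]C[CH:6]=[CH:3]1` and `C[CH:4]=[O:1]`. In the ring compound, C9 is doubly bonded to C7, and C7 carries the chlorine. C7 is singly bonded to C3, and C3 is doubly bonded to C6. That is a diene unit with C9 and C6 as its ends. In the aldehyde, C4 carries the methyl group and is doubly bonded to O1.

Now I shift the double bonds. C9-C7 drops to a single bond. C3-C6 drops to a single bond. C7-C3 rises to a double bond. C4-O1 drops to a single bond. I write down the product: `C[C@H:4]1[C@@H:9]2C[C@@H:6]([CH:3]=[C:7]2Cl)[O:1]1`. C4 now joins O1 and C9, and O1 joins C6, so the product is bicyclic, with the chlorine still on C7 at the remaining double bond.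

I count the reacting atoms at the saddle point: C9, C7, C3, C6, O1, C4. They form a ring of six atoms, and the approach is endo.

The geometries come next. The saddle point and the minima on both sides were optimised at B3LYP-D3(BJ)/def2-SVP in the gas phase. Every other level is a single point on those geometries.

What is open? How high is the barrier at the geometry's own level? What does each of the other levels give for it? And the reaction energy?

I fix the convention before any energy: barriers are counted from the separated molecules; unless something else is named they are given in electronic energy, in the gas phase, at B3LYP-D3(BJ)/def2-SVP.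

Barrier at the home level. The optimised structures yield a barrier in electronic energy above the separated molecules at B3LYP-D3(BJ)/def2-SVP in the gas phase that comes to 16.1 kcal/mol. Then the other levels, name by name. The next one has a barrier in electronic energy above the separated molecules at B3LYP/def2-SVP//B3LYP-D3(BJ)/def2-SVP in the gas phase that comes to 23.5 kcal/mol. After it I note a barrier in electronic energy above the separated molecules at ωB97M-V/def2-TZVP//B3LYP-D3(BJ)/def2-SVP in the gas phase that comes to 20.2 kcal/mol. The last entry is a barrier in electronic energy above the separated molecules at ωB97X-D/def2-TZVP//B3LYP-D3(BJ)/def2-SVP in the gas phase that comes to 22.7 kcal/mol.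

Reaction energies, same order. The calculation finds a reaction energy of -10.4 kcal/mol in electronic energy between the separate, relaxed molecules of the two sides at B3LYP-D3(BJ)/def2-SVP in the gas phase. Beside it stands a reaction energy of -3.5 kcal/mol in electronic energy between the separate, relaxed molecules of the two sides at B3LYP/def2-SVP//B3LYP-D3(BJ)/def2-SVP in the gas phase. Then comes a reaction energy of -12.0 kcal/mol in electronic energy between the separate, relaxed molecules of the two sides at ωB97M-V/def2-TZVP//B3LYP-D3(BJ)/def2-SVP in the gas phase. The fourth value is a reaction energy of -9.1 kcal/mol in electronic energy between the separate, relaxed molecules of the two sides at ωB97X-D/def2-TZVP//B3LYP-D3(BJ)/def2-SVP in the gas phase.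

Now the shifts of the barrier, same order again. Set against B3LYP-D3(BJ)/def2-SVP, B3LYP/def2-SVP//B3LYP-D3(BJ)/def2-SVP raises the barrier, counted from the separated molecules, by 7.3 kcal/mol, both in electronic energy in the gas phase. Set against B3LYP-D3(BJ)/def2-SVP, ωB97M-V/def2-TZVP//B3LYP-D3(BJ)/def2-SVP raises the barrier, counted from the separated molecules, by 4.0 kcal/mol, both in electronic energy in the gas phase. Set against B3LYP-D3(BJ)/def2-SVP, ωB97X-D/def2-TZVP//B3LYP-D3(BJ)/def2-SVP raises the barrier, counted from the separated molecules, by 6.5 kcal/mol, both in electronic energy in the gas phase.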